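Student: How high is the barrier of this step, and what does its transition state look like: `C=C/C=C/[c:7]1o[cH:9][cH:5][cH:2]1.FC(F)C[CH:8]=[O:6]>>C=C/C=C/[C@@:7]12O[C@@H:9]([CH:5]=[CH:2]1)[C@H:8](CC(F)F)[O:6]2`?

Tutor: Let us go through it slowly. The forecaster thought at once of the furan ring as the diene and of the aldehyde carbonyl group as the two-atom component. The step drawn here, read from left to right, is a hetero-Diels-Alder reaction of a diene with a heterodienophile. Partner A is `C=C/C=C/[c:7]1[cH:2][cH:5][cH:9]o1`, which bears C2, C5, C7 and C9, and partner B is `[O:6]=[CH:8]CC(F)F`, which bears O6 and C8.

Now read the drawing. C9-C8 and C7-O6 are the two bonds that form. C7 carries the dienyl chain, C8 carries the difluoroethyl chain, and the furan oxygen ends up as a one-atom bridge. C5-C2 rises to a double bond, and C8-O6 drops to a single bond. The reacting atoms form a ring of six atoms, namely C7, C2, C5, C9, C8 and O6, and the transition state is exo.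

Someone holding only these structures has to reason from there. The forecaster reasoned that furan must give up the stabilisation of its ring. The forecaster argued that a carbonyl group would be a reluctant two-atom component, with a strong and polarised pi bond. The forecaster judged that the gain from turning that pi bond into a single bond would be small. The forecaster concluded that these burdens would decide the height of the barrier. The forecaster expected a nearly even energy balance, and it concluded that the transition state should be late, with both forming bonds already fairly short. The forecaster expected the difluoromethyl group to make C8 somewhat more electrophilic. The forecaster reasoned that the dienyl chain would make C7 the less nucleophilic end, so that C9-C8 should be the more advanced new bond and C7-O6 should trail. The forecaster assumed that a carbon-oxygen bond would be intrinsically shorter than a carbon-carbon bond, which should keep the two distances close.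

Now to the calculation. Start with the frontier orbitals of the separate molecules, where the gap from the HOMO of partner B to the LUMO of partner A at B3LYP-D3(BJ)/def2-SVP, 6.1 eV, is larger than the gap from the HOMO of partner A to the LUMO of partner B at B3LYP-D3(BJ)/def2-SVP, 4.3 eV.

Next, the geometry you asked about. The optimised saddle point has C9-C8 at 1.74 Å at the transition state. The forecast of 2.15 Å for C9-C8 came out 0.41 Å too long. For the carbon-oxygen bond, the same structure has C7-O6 at 2.08 Å. The forecast of 2.05 Å for C7-O6 came out 0.03 Å too short, which counts as a hit. In the product these two bonds stand as C9-C8 at 1.57 Å at the product end of the path and C7-O6 at 1.46 Å.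

How far have the bonds come? Here by bond order is meant the Wiberg bond order in the IAO basis, by charge the IAO charge, at B3LYP-D3(BJ)/def2-SVP. In the calculation, the bond order of C9-C8 at the transition state, 0.70, is larger than that of C7-O6, 0.33. C9-C8 has covered 75% of the way to its product bond order at the transition state, and C7-O6 has covered 37% of the way to its product bond order. The ring of partner A shows a bond order of 1.69 for C5-C2, a bond order of 1.12 for C9-C5 and a bond order of 1.17 for C2-C7. Partner B shows a bond order of 1.27 for C8-O6.

Charge has shifted as well. Partner A has given up 0.36 e of charge at the transition state, and partner B has taken up 0.36 e of charge at the transition state. The oxygen of partner B, O6, carries a charge of -0.37 e on O6 at the reactant end of the path and then a charge of -0.54 e on O6 at the transition state.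

Now take the forming bonds as a pair. The two forming bonds have made 56% of their change in bond order on average. The blind forecast that the transition state would be late does not hold: this is a central transition state.

That leaves the height you asked about first. For the energies, unless something else is named, barriers are counted from the separated molecules and given in electronic energy, in the gas phase, at B3LYP-D3(BJ)/def2-TZVP//B3LYP-D3(BJ)/def2-SVP. One set of structures, the saddle point and the minima on both sides as optimised at B3LYP-D3(BJ)/def2-SVP, gives a barrier in electronic energy above the separated molecules in the gas phase of 21.6 kcal/mol at B3LYP-D3(BJ)/def2-SVP, 18.2 kcal/mol at PBE0-D3(BJ)/def2-SVP, 22.7 kcal/mol at ωB97M-V/def2-TZVP, 22.2 kcal/mol at ωB97X-D/def2-SVP and 25.8 kcal/mol at B3LYP-D3(BJ)/def2-TZVP. The blind forecast of 30.0 kcal/mol for the barrier in electronic energy above the separated molecules at B3LYP-D3(BJ)/def2-TZVP//B3LYP-D3(BJ)/def2-SVP in the gas phase came out 4.2 kcal/mol too high.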